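`[H]/[N:3]=[C:5](\[NH2:2])[N:6](O)[C:1]#N`

You have one bond to make, N2-C1, and two to break, N6-C1 and C5-N2, so begin by finding them in the reaction as drawn: `[H]/[N:3]=[C:5](\[NH2:2])[N:6](O)[C:1]#N>>O[N:6]=[C:5]=[NH:3].N#[C:1][NH2:2]`. Sorted by what happens to the bonds, this step stands with steps that start from one molecule, from a public data set, recomputed alike, in which likewise a carbon-nitrogen bond forms, two carbon-nitrogen bonds break and a carbon-nitrogen single bond becomes a double bond. Membership goes by the changing bonds and by which of them share an atom, not by what else the molecule bears; the largest member has 10 non-hydrogen atoms. What are you looking at on the left? The reactant is a guanidine: its central carbon C5 has a double bond to N3, which bears one hydrogen, a single bond to the amino nitrogen N2, and a single bond to N6. And what does N6 carry? It bears a hydroxy group and a cyano group, whose carbon is C1, and C1 has a triple bond to the nitrile nitrogen. Now take the changes one at a time. The amino nitrogen N2 changes carbon in this step: N2-C1 forms and C5-N2 breaks. N6-C1 breaks as well, and N6-C5 rises to a double bond. Which atoms make up the ring at the saddle point? N2, C1, N6 and C5 form a four-membered ring there, and N3 lies outside it. What comes out on the right? You get two molecules: cyanamide, in which C1 now bears the amino group, and a hydroxy carbodiimide, in which C5 now has double bonds to both N3 and N6. Geometries from B3LYP-D3(BJ)/def2-SVP; on them electronic energies in the gas phase, barriers from the minimum at the reactant end of the path. Between B3LYP-D3(BJ)/def2-SVP and ωB97M-V/def2-TZVP this step's barrier moves by +3.3 kcal/mol: from 67.6 kcal/mol to 70.9 kcal/mol. In its class, 162 steps computed alike, the same change comes to +0.1 kcal/mol in the median and to between -2.4 kcal/mol and +4.5 kcal/mol in eight of ten: this step lies inside that span. The class's median move is small, +0.1 kcal/mol, so it is the allowance that counts; the barrier at ωB97M-V/def2-TZVP of a next step computed alike is estimated by its barrier at B3LYP-D3(BJ)/def2-SVP with the class's median added, give or take 4.4 kcal/mol: of the steps counted, eight of ten or more bear that out. Taken as it is, this step's barrier at B3LYP-D3(BJ)/def2-SVP misses the one at ωB97M-V/def2-TZVP by 3.3 kcal/mol; with the median added the sum reads 67.7 kcal/mol and misses by 3.2 kcal/mol: within the allowance. This step is itself among the 162 steps counted.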